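`Cl[C:7]#[N+:2][N-:1]c1ccccc1.OC[C:8]#[CH:6]>>OC[c:8]1[c:7](Cl)[n:2][n:1](-c2ccccc2)[cH:6]1`

`Cl[C:7]#[N+:2][N-:1]c1ccccc1.CO[C:8]#[CH:6]>>CO[c:8]1[c:7](Cl)[n:2][n:1](-c2ccccc2)[cH:6]1`

As drawn, from left to right, either reaction is a 1,3-dipolar cycloaddition of a nitrile imine to an alkyne.

The single change between the two structures lies on the alkyne: the hydroxymethyl member carries a hydroxymethyl group on C8, and the methoxy member carries a methoxy group there. The hydroxymethyl group is joined to C8 through its methylene carbon, which bears the hydroxyl; the methoxy group is joined to C8 through its oxygen. The other alkyne carbon, C6, bears a hydrogen in both members. The nitrile imine is one and the same molecule in both reactions: a chlorine sits on C7, C7 is triply bonded to N2, and N2 is joined to N1, which bears a phenyl ring. As drawn, N2 has a formal positive charge and N1 a formal negative charge. In both reactions two bonds form, C7-C8 and N1-C6, and no bond breaks. The changed group stands directly on C8, an atom of a new bond. The products are pyrazoles, each with a five-membered ring of N1, N2, C7, C8 and C6, and each keeps the group of its member on C8.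

The energies at both levels rest on the geometries optimised at B3LYP-D3(BJ)/def2-SVP; all barriers here are electronic energies in the gas phase; the zero of both barriers is the separated molecules; two barriers that lie 1.0 kcal/mol or less apart count as too close to call.

The hydroxymethyl member's barrier stands at 5.8 kcal/mol and the methoxy member's at 7.2 kcal/mol at M06-2X/def2-TZVP: the two lie 1.4 kcal/mol apart, and the hydroxymethyl member has the lower barrier.

The hydroxymethyl member comes to a barrier of 4.3 kcal/mol at ωB97M-V/def2-TZVP, the methoxy member to one of 5.7 kcal/mol; the hydroxymethyl member's is the lower by 1.4 kcal/mol.

The change from M06-2X/def2-TZVP to ωB97M-V/def2-TZVP moves the hydroxymethyl member's barrier by -1.5 kcal/mol and the methoxy member's by -1.5 kcal/mol; the gap, the methoxy member's barrier less the hydroxymethyl member's, stays at +1.4 kcal/mol: no move, to the tenth.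

Across 97 counted pairs of 120 reactions in this class, a barrier's move has a median size of 1.6 kcal/mol, a gap's move one of 0.2 kcal/mol, and eight of ten gaps move by no more than 0.6 kcal/mol; the order that is called at M06-2X/def2-TZVP, in 60 pairs, stands at ωB97M-V/def2-TZVP in 56, is turned round in none and is too close to call in 4; the count holds this pair too.

Where a further pair of the class comes in, the estimate of the gap at ωB97M-V/def2-TZVP is the gap at M06-2X/def2-TZVP, to within 0.6 kcal/mol in eight cases of ten; the barriers themselves move at least twice as far: 1.6 kcal/mol in the median against 0.2 kcal/mol; what is counted is how the change of level carries through a pair, not the error of either level.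

For this pair the gap's move is 0.0 kcal/mol: within the 0.6 kcal/mol of eight in ten; the order of the two holds, with the hydroxymethyl member the lower at M06-2X/def2-TZVP as at ωB97M-V/def2-TZVP.

How often such an estimate holds was counted on some computed cases of the class; for further cases it may hold less often.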